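A: We begin at the reactant end of the path, with the step as drawn: `Cc1cc(-c2ccccn2)c[c:3]([N:5]=[N+:8]=[N-:4])[n:9]1>>Cc1cc(-c2ccccn2)c[c:3]2[n:5][n:8][n:4][n:9]12`.

B: Read me the left side.

A: A six-membered ring holds the nitrogen N9, and C3 is its neighbour. C3 carries the azide chain: N5 is bonded to C3, N8 stands in the middle with a formal positive charge, and N4 is the end atom with a formal negative charge. The methyl group stands on the other ring carbon next to N9, and a pyridyl group stands on the ring as well.

B: Now the right side.

A: There N9 is bonded to N4, so N9-N4 forms. It is the one bond drawn as new, and no bond is drawn as breaking.

B: On the left, N4 is joined to N9 only through N8, N5 and C3.

A: The drawing on the right has a five-membered ring fused to the six-membered ring.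

B: The bonds C3-N5, N5-N8 and N8-N4 are also drawn differently on the two sides.

A: The methyl group and the pyridyl group are drawn alike on both sides.

B: The step drawn here, read from left to right, is an azide-tetrazole ring closure.

A: The path has a single stage.

B: Give the terms for the energies and bonds along it.

A: The level is B3LYP-D3(BJ)/def2-SVP in the gas phase, the energies are given in electronic energy and a barrier is counted from the minimum at the reactant end of the path, unless something else is named. By bond order is meant the Wiberg bond order in the IAO basis, by charge the IAO charge.

B: Where do N9 and N4 stand at a point on the reactant side of the transition state?

A: The point at 25% of the stretch of the path in which the bonds change has an electronic energy at B3LYP-D3(BJ)/def2-SVP in the gas phase of 18.0 kcal/mol above the minimum at the reactant end of the path, with 2.22 Å for N9-N4 (bond order 0.23).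

B: Where does the transition state lie?

A: The transition state lies at 45% of the stretch of the path in which the bonds change.

B: How far has the bond change come at it?

A: Judged by how far the bond change has come at the transition state, 35% (under 40% early, over 60% late), the transition state is early; the per cent of the stretch says where it lies on the way, which is another measure.

B: By which point has N9-N4 made half of its change?

A: N9-N4 has made half of its change by 60% of the stretch of the path in which the bonds change.

B: How high is the transition state?

A: The computed path has a 19.4 kcal/mol barrier at B3LYP-D3(BJ)/def2-SVP in the gas phase, in electronic energy, above the minimum at the reactant end of the path. Beside it stands a 19.3 kcal/mol barrier at ωB97M-V/def2-TZVP//B3LYP-D3(BJ)/def2-SVP in the gas phase, in electronic energy, above the minimum at the reactant end of the path.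

B: Where do N9 and N4 stand on the product side of the transition state?

A: The point at 74% of the stretch of the path in which the bonds change has an electronic energy at B3LYP-D3(BJ)/def2-SVP in the gas phase of 14.8 kcal/mol above the minimum at the reactant end of the path, with 1.70 Å for N9-N4 (bond order 0.79). The point at 74% of that stretch is not the path's end: its energy stands 16.4 kcal/mol above the minimum at the product end of the path. The calculation gives a -1.6 kcal/mol reaction energy at B3LYP-D3(BJ)/def2-SVP in the gas phase, in electronic energy, between the minima at the two ends of the path.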